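On the alkene `C[C:8]([N+](=O)[O-])=[CH2:3]`, C8 carries both a methyl group and a nitro group, and its double-bond partner C3 is a methylene end with two hydrogens and no substituent. The nitro group is attached to C8 through its nitrogen, which bears a formal positive charge, and one of its two oxygens bears a formal negative charge. On the diene `C[C:4]([CH:2]=[CH2:7])=[CH2:9]`, the two methylene ends are C7 and C9, and neither carries a substituent. A methyl group stands next to C9, on the inner carbon C4, and the other inner carbon, C2, carries one hydrogen. C4 is double-bonded to C9, C2 is double-bonded to C7, and C2-C4 is the single bond between these two double bonds.

The two molecules join at both ends of the diene. C7-C3 forms between two methylene ends, and C9-C8 forms between the other methylene end of the diene and the carbon that holds the methyl and nitro groups. In the same step C2-C4 rises to a double bond, and C7-C2, C4-C9 and C3-C8 each drop to a single bond. The nitrogen and oxygens of the nitro group stand on none of the bonds that change.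

The product `C[C:4]1=[CH:2][CH2:7][CH2:3][C@@:8](C)([N+](=O)[O-])[CH2:9]1` is a cyclohexene, with a six-membered ring made of carbon alone. Its ring atoms run in the order C4, C2, C7, C3, C8, C9, with C9 bonded again to C4. The ring double bond lies between C4 and C2, and the methyl group of the diene remains on C4. C8 now holds the methyl group, the nitro group and two ring bonds, and it is the one stereocentre of the product as drawn. C9 is the ring methylene between C4 and C8, so one ring atom separates the two substituted saturated and unsaturated carbons. C7 and C3 are neighbouring ring methylenes between C2 and C8.

A card of this reaction's class is counted over 39 reactions that we have computed ourselves, each with a path that joins its two ends; each is, as drawn, a Diels-Alder reaction; all of them are computed here along the path that puts the dienophile's carbonyl, cyano or nitro group exo (away from the diene's inner carbons) and places the carbon that bears it 1,3 to the diene's substituted carbon on the new ring, and pair a 2-substituted open-chain diene with a 1,1-disubstituted alkene. Energies are electronic energies at ωB97M-V/def2-TZVP//B3LYP-D3(BJ)/def2-SVP in the gas phase; a barrier counts from the separated molecules. From 15.8 kcal/mol to 18.5 kcal/mol run the middle eight tenths of the card's barriers; the median of all is 17.6 kcal/mol. The card's test on itself: each member is left out in turn and given the median of the others; the mean absolute error is 1.0 kcal/mol, and 90% of the estimates lie within two kcal/mol. This reaction's own estimate, made without it, is 17.6 kcal/mol. Its calculated barrier is 18.3 kcal/mol. Against the card's middle eight tenths this barrier lies inside the span. The estimate is 0.7 kcal/mol too low; this miss is about as large as the card's mean error, 1.0 kcal/mol. At the saddle point, for C7-C3 eight of ten of the card's reactions have 1.99 Å to 2.11 Å, the card estimates 2.05 Å, and the calculation gives 2.10 Å; for C9-C8 eight of ten of the card's reactions have 2.45 Å to 2.64 Å, the card estimates 2.55 Å, and the calculation gives 2.46 Å. Judged by how far the bond changes have come, the transition state is early.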